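Take the drawing of the step, `[CH:6]#[N+:5][NH-:8].Fc1c(F)c(F)c([C:7]#[CH:4])c(F)c1F>>Fc1c(F)c(F)c(-[c:7]2[nH:8][n:5][cH:6][cH:4]2)c(F)c1F`, and look at what sits on the reacting atoms. C6 carries one hydrogen and is bound to N5, which bears a formal positive charge. N8 is bound to N5 and carries one hydrogen and a formal negative charge. On the other partner, C4 is the alkyne end with its hydrogen, and C7 carries the pentafluorophenyl ring. Which bonds must appear? Two new bonds form, C6-C4 and N8-C7, and the product carries a five-membered ring.

As drawn, from left to right, this step is a 1,3-dipolar cycloaddition of a nitrile imine to an alkyne.

What barrier would you guess from these structures alone? The forecaster reasoned that the pentafluorophenyl ring would lower the frontier orbitals of the alkyne and narrow the gap to the nitrile imine. It reasoned that the parent dipole should be highly reactive with little shielding. It expected a barrier below what a plain alkyl alkyne would show. And the energy of the whole step? The forecaster expected a negative reaction energy because two pi bonds should give way to two sigma bonds. It reasoned that the new ring should add further stabilization.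

Now fix your convention: unless the sentence names something else, read every energy as electronic energy at ωB97M-V/def2-TZVP on geometries from B3LYP-D3(BJ)/def2-SVP in the gas phase and every barrier as measured from the separated molecules. On those terms the calculation gives a 7.4 kcal/mol barrier in electronic energy above the separated molecules at ωB97M-V/def2-TZVP//B3LYP-D3(BJ)/def2-SVP in the gas phase. The blind forecast of 13.0 kcal/mol for the barrier in electronic energy above the separated molecules at ωB97M-V/def2-TZVP//B3LYP-D3(BJ)/def2-SVP in the gas phase turned out 5.6 kcal/mol too high.

But from where do you count? The two partners can also sit together in a complex, and the same saddle point then shows an 11.2 kcal/mol barrier in electronic energy above the complex of the two partners at ωB97M-V/def2-TZVP//B3LYP-D3(BJ)/def2-SVP in the gas phase.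

Now go back to the level that produced the geometries. Counted from the complex of the two partners the barrier in electronic energy at B3LYP-D3(BJ)/def2-SVP in the gas phase is 5.8 kcal/mol higher than counted from the separated molecules. Keep basis-set superposition in mind: with a double-zeta basis, partners that sit close use each other's basis functions, so the complex and the saddle point both come out a few kcal/mol too low relative to the separated molecules.

What do other levels make of the same structures? Level after level on the same structures (the saddle point and the minima on both sides, from B3LYP-D3(BJ)/def2-SVP), the barrier in electronic energy above the separated molecules in the gas phase reads 3.7 kcal/mol at B3LYP-D3(BJ)/def2-SVP, 5.1 kcal/mol at M06-2X/6-31G(d), 6.5 kcal/mol at ωB97X-D/def2-SVP, 9.4 kcal/mol at ωB97X-D/def2-TZVP and 7.4 kcal/mol at ωB97M-V/def2-TZVP. Take the shifts one at a time. Set against B3LYP-D3(BJ)/def2-SVP, M06-2X/6-31G(d)//B3LYP-D3(BJ)/def2-SVP raises the barrier, counted from the separated molecules, by 1.4 kcal/mol; both barriers are in electronic energy in the gas phase. Next, set against B3LYP-D3(BJ)/def2-SVP, ωB97X-D/def2-SVP//B3LYP-D3(BJ)/def2-SVP raises the barrier, counted from the separated molecules, by 2.8 kcal/mol; both barriers are in electronic energy in the gas phase. Then, set against B3LYP-D3(BJ)/def2-SVP, ωB97X-D/def2-TZVP//B3LYP-D3(BJ)/def2-SVP raises the barrier, counted from the separated molecules, by 5.7 kcal/mol; both barriers are in electronic energy in the gas phase.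

Where does the step lead? The path shows a -108.8 kcal/mol reaction energy in electronic energy between the minima at the two ends of the path at ωB97M-V/def2-TZVP//B3LYP-D3(BJ)/def2-SVP in the gas phase. The geometry level reports a -106.8 kcal/mol reaction energy in electronic energy between the minima at the two ends of the path at B3LYP-D3(BJ)/def2-SVP in the gas phase. The separate molecules give a -112.6 kcal/mol reaction energy in electronic energy between the separate, relaxed molecules of the two sides at ωB97M-V/def2-TZVP//B3LYP-D3(BJ)/def2-SVP in the gas phase. The blind forecast of -82.0 kcal/mol for the reaction energy in electronic energy between the separate, relaxed molecules of the two sides at ωB97M-V/def2-TZVP//B3LYP-D3(BJ)/def2-SVP in the gas phase turned out 30.6 kcal/mol too high.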